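Student: I keep meeting different values for the barrier of this cycloaddition; which of them is the barrier?

All of them belong to the same saddle point, and we can sort them out patiently. Begin with the structures. The diene `Cl[C:8]([CH:4]=[CH2:5])=[CH2:2]` carries a chlorine on C8, an inner carbon, while its two ends C2 and C5 are plain methylene groups. In the partner `O=C/[CH:9]=[CH:3]/c1ccco1` the reacting double bond is C3-C9: C9 bears the aldehyde group and C3 bears the furyl ring. Two bonds form: C5-C3 forms and C2-C9 forms. C5-C4, C8-C2 and C3-C9 each drop to a single bond, and C4-C8 rises to a double bond. The outcome is the cyclohexene `O=C[C@H]1CC(Cl)=CC[C@@H]1c1ccco1`. At the transition state the reacting atoms form a ring of six atoms, the diene is s-cis and the approach is exo.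

How high is the climb, and in which kind of energy, and counted from where? A convention has to be fixed at this point: the level is ωB97M-V/def2-TZVP//B3LYP-D3(BJ)/def2-SVP in the gas phase and the energies are given in electronic energy, unless something else is named; a barrier is counted from the separated molecules. On these terms the calculation finds a barrier in electronic energy above the separated molecules at ωB97M-V/def2-TZVP//B3LYP-D3(BJ)/def2-SVP in the gas phase that comes to 19.1 kcal/mol.

Now we go through the kinds of energy in turn. With the vibrational ground level included, the same saddle point shows a barrier in electronic energy with zero-point energy above the separated molecules at ωB97M-V/def2-TZVP//B3LYP-D3(BJ)/def2-SVP in the gas phase that comes to 20.7 kcal/mol. The enthalpy version is a barrier in enthalpy above the separated molecules at ωB97M-V/def2-TZVP//B3LYP-D3(BJ)/def2-SVP in the gas phase that comes to 20.0 kcal/mol. What does the free energy do to it? The harmonic treatment yields a barrier in free energy (harmonic, 1 atm) above the separated molecules at ωB97M-V/def2-TZVP//B3LYP-D3(BJ)/def2-SVP in the gas phase that comes to 34.1 kcal/mol. How much hangs on the soft vibrations? Treating them differently leads to a barrier in free energy (low modes after Grimme, 1 atm) above the separated molecules at ωB97M-V/def2-TZVP//B3LYP-D3(BJ)/def2-SVP in the gas phase that comes to 34.9 kcal/mol.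

Next comes the standard state. The standard state of a free energy for dissolved species is a concentration of one mole per litre for every species, in place of the pressure of one atmosphere used for gases. Referred to that concentration, the harmonic value is a barrier in free energy (harmonic, 1 M) above the separated molecules at ωB97M-V/def2-TZVP//B3LYP-D3(BJ)/def2-SVP in the gas phase that comes to 32.2 kcal/mol.

Last, from where do we count? Is there a second starting point for two molecules that meet on the way to the saddle point? For that other starting point the computed result is a barrier in electronic energy above the complex of the two partners at ωB97M-V/def2-TZVP//B3LYP-D3(BJ)/def2-SVP in the gas phase that comes to 21.4 kcal/mol. In free energy the same zero gives a barrier in free energy (harmonic, 1 M) above the complex of the two partners at ωB97M-V/def2-TZVP//B3LYP-D3(BJ)/def2-SVP in the gas phase that comes to 25.6 kcal/mol. How far apart do the two zeros lie at the level of the geometry itself? There, counted from the complex of the two partners the barrier in electronic energy at B3LYP-D3(BJ)/def2-SVP in the gas phase is 5.0 kcal/mol higher than counted from the separated molecules. The depth of the complex is no sharp number here: in a double-zeta basis close partners borrow each other's basis functions, and that lowers both the complex and the transition state by a few kcal/mol against the separated molecules.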